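On seeing the two structures, the forecaster thought of a thermal four-centre closure between a carbonyl group and an alkene, a process for which it expected no smooth pathway. The drawn reaction is `O[CH:9]=[O:3].C[C:1](C)=[CH2:5]>>C[C:1]1(C)[C@H:9](O)[O:3][CH2:5]1`. As for the names used below, partner A is `[CH2:5]=[C:1](C)C`, which bears C1 and C5, and partner B is `[O:3]=[CH:9]O`, which bears O3 and C9. In the product `C[C:1]1(C)[CH2:5][O:3][C@H:9]1O` a four-membered ring holds C1, C9, O3 and C5. C1-C9 forms and C5-O3 forms, while the two double bonds of the starting molecules are drawn as single bonds in the ring. C1 bears the two methyl groups, C5 is the methylene end of the alkene, and C9 bears the hydroxyl group.

The forecaster reasoned that the closure would demand a heavily distorted transition state with charge separation between the partners. It reasoned that the two methyl groups on C1 would support positive charge there, yet that the required bonding pattern would push any positive charge onto C5 while O3 would take on alkoxide character. The forecaster judged this polarisation to be unfavourable, and it thought that the hydroxyl group on C9 would offer only weak relief. It also expected the approach of the dimethyl-bearing carbon to the carbonyl carbon to add to the cost. From all this the forecaster concluded that the barrier of a neutral, uncatalysed process should lie well above that of a six-electron cycloaddition. For the geometry, both new bonds were expected to be partly made and neither complete. The forecaster guessed the carbon-carbon contact to be a little tighter than the carbon-oxygen contact. With both bonds pictured as midway between free and formed, the transition state was expected to sit in the central region of the path.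

Turning to the optimised saddle point, the reacting atoms form a ring of four atoms, and the path has a single stage. The structure carries a single imaginary frequency of 1028i cm-1. Along the carbon-carbon contact the calculation finds a C1-C9 distance of 1.93 Å at the transition state, against a C1-C9 distance of 1.56 Å at the product end of the path. On that contact, the blind forecast of 2.10 Å for C1-C9 at the transition state is 0.17 Å longer than the calculated value. The carbon-oxygen contact shows a C5-O3 distance of 2.02 Å, to be set beside a C5-O3 distance of 1.44 Å at the product end of the path. The blind forecast of 2.15 Å for C5-O3 at the transition state is 0.13 Å longer than the calculated value and counts as a hit.

The question of how far the bonding has changed needs a definition: the bond orders are of Wiberg's kind, in the IAO basis and the charges are IAO charges, at B3LYP-D3(BJ)/def2-SVP. The two contacts carry a bond order of 0.45 for C1-C9 at the transition state and a bond order of 0.36 for C5-O3. The two former double bonds stand at a bond order of 1.26 for C1-C5 and a bond order of 1.25 for C9-O3. Expressed as progress, C1-C9 has made 48% of its change in bond order, and C5-O3 has made 37% of its change in bond order. Over both contacts, the two forming bonds have made 43% of their change in bond order on average. Regarding the place of the saddle point on the path, the blind forecast that the transition state would be central holds: the transition state is central.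

The charges can be followed atom by atom from the reactant end. The alkene end has C5 with a charge of -0.32 e at the reactant end of the path and C5 with a charge of -0.05 e at the transition state. The carbonyl oxygen appears as O3 with a charge of -0.43 e at the reactant end of the path and O3 with a charge of -0.58 e at the transition state.

What remains is the energy, and a convention comes with it: what follows is electronic energy at ωB97M-V/def2-TZVP on geometries from B3LYP-D3(BJ)/def2-SVP in the gas phase wherever nothing else is named, with each barrier counted from the complex of the two partners. The cost of reaching the saddle-point geometry can be divided between the two molecules. Here the electronic distortion energy of partner A at B3LYP-D3(BJ)/def2-SVP in the gas phase, 11.5 kcal/mol, is smaller than that of partner B, 22.5 kcal/mol. To this the analysis adds an electronic interaction energy of 25.2 kcal/mol between the two distorted partners at the transition state at B3LYP-D3(BJ)/def2-SVP in the gas phase. Across the whole step the computed profile has a reaction energy of 9.2 kcal/mol in electronic energy between the minima at the two ends of the path at ωB97M-V/def2-TZVP//B3LYP-D3(BJ)/def2-SVP in the gas phase. One of the other functionals yields a 64.5 kcal/mol barrier in electronic energy above the complex of the two partners at M06-2X/def2-TZVP//B3LYP-D3(BJ)/def2-SVP in the gas phase. The reference treatment returns a 63.5 kcal/mol barrier in electronic energy above the complex of the two partners at ωB97M-V/def2-TZVP//B3LYP-D3(BJ)/def2-SVP in the gas phase. For the height of the step, the blind forecast of 44.0 kcal/mol for the barrier in electronic energy above the complex of the two partners at ωB97M-V/def2-TZVP//B3LYP-D3(BJ)/def2-SVP in the gas phase lies 19.5 kcal/mol under the calculated value.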